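`c1ccc([N+:6](=[CH2:5])[O-:7])cc1.COC(=O)O[CH:3]=[CH2:2]`

Five atoms make up the ring in which the bonds change: C5, N6 and O7 from one molecule, C2 and C3 from the other. As drawn, the reaction is `c1ccc([N+:6](=[CH2:5])[O-:7])cc1.COC(=O)O[CH:3]=[CH2:2]>>COC(=O)O[C@@H:3]1[O:7][N:6](c2ccccc2)[CH2:5][CH2:2]1`. As drawn, from left to right, this step is a 1,3-dipolar cycloaddition of a nitrone to an alkene.

In the nitrone, N6 carries the phenyl group and a positive formal charge, O7 carries the negative one, and C5 is a methylene end joined to N6 by a double bond. In the alkene, C3 bears the methoxycarbonyloxy group through an oxygen atom and is joined by a double bond to C2, the other methylene end. Two bonds form, C5-C2 and O7-C3. C5-N6 drops to a single bond. C2-C3 drops to a single bond as well. N6-O7 is drawn single on both sides of the arrow. Both formal charges are gone on the right-hand side, where N6 keeps the phenyl group and C3, still bearing the methoxycarbonyloxy group, stands between O7 and C2. The product holds a five-membered ring with its oxygen and nitrogen side by side. The transition state has the endo shape, with the methoxycarbonyloxy group as the reference.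

To follow these atoms along the path, two conventions come in. What follows is electronic energy at B3LYP-D3(BJ)/def2-SVP in the gas phase, with each barrier counted from the complex of the two partners, wherever nothing else is named. By bond order is meant the Wiberg bond order in the IAO basis.

How far apart do C5 and C2 stand on the way up, and O7 and C3? The point at 26% of the stretch of the path in which the bonds change has an electronic energy at B3LYP-D3(BJ)/def2-SVP in the gas phase of 8.8 kcal/mol above the complex of the two partners, with 2.34 Å for C5-C2 (bond order 0.21), 2.36 Å for O7-C3 (0.15).

How high is the barrier to closing the ring through C5-C2 and O7-C3? In the calculation the path carries a barrier of 10.8 kcal/mol in electronic energy above the complex of the two partners at B3LYP-D3(BJ)/def2-SVP in the gas phase. Beside it stands a barrier of 15.9 kcal/mol in electronic energy above the complex of the two partners at ωB97M-V/def2-TZVP//B3LYP-D3(BJ)/def2-SVP in the gas phase.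

Where does the transition state lie on the stretch in which C5-C2 and O7-C3 are made? 40% of the stretch of the path in which the bonds change lies before the transition state.

How far have the forming bonds changed by then, in bond order? The two forming bonds have made 34% of their change in bond order at the transition state, on average: by that measure (under 40% early, over 60% late) it is early; where it lies on the way, in per cent of the stretch, is another measure. The path has a single stage.

On the other side of the barrier, look again at C5 and C2, and at O7 and C3. How close do they now stand to each other? The point at 99% of the stretch of the path in which the bonds change has an electronic energy at B3LYP-D3(BJ)/def2-SVP in the gas phase of 27.9 kcal/mol below the complex of the two partners, with 1.56 Å for C5-C2 (bond order 0.98), 1.53 Å for O7-C3 (0.89).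

The point at 99% of that stretch is not the path's end: its energy stands 6.1 kcal/mol above the minimum at the product end of the path. The calculation gives a reaction energy of -34.0 kcal/mol in electronic energy between the minima at the two ends of the path at B3LYP-D3(BJ)/def2-SVP in the gas phase.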